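Look at the two structures as somebody without a computer did. The forecaster thought at once of a three-atom dipole adding across a carbon-carbon double bond, with a five-membered ring closing in the same step. Before we follow that reasoning, let us fix the names: partner A is `[CH:9]#[N+:5][CH2-:7]`, which bears N5, C7 and C9, and partner B is `[CH2:8]=[C:4](C)N(C)C(C)=O`, which bears C4 and C8. The whole change, with its labels, is `[CH:9]#[N+:5][CH2-:7].CC(=O)N(C)[C:4](C)=[CH2:8]>>CC(=O)N(C)[C@@:4]1(C)[CH2:7][N:5]=[CH:9][CH2:8]1`.

What must happen, as drawn? The new bond C9-C8 forms and the new bond C7-C4 forms. C8 is a terminal methylene carbon. C4 carries a methyl group and the acetylated nitrogen.

Now the forecast. The forecaster reasoned that the open methylene carbon C8 would be the natural partner for the accessible C9 end of the dipole. It expected that contact to be the closer of the two at the saddle point. The forecaster argued that C4 receives electron density from the nitrogen lone pair (probably a mistake, since in an enamide that density goes mainly to the far carbon, here C8), and that C7 would approach C4 reluctantly and from a greater distance. On the barrier, the forecaster judged the dipole to be very reactive, but it thought the electronic match with this alkene only middling. It reasoned that the acetyl group should temper the donation of the nitrogen, and that the fully substituted C4 would add some cost. Where on the path would the saddle point lie? The forecaster reasoned that two strong carbon-carbon bonds and a ring should release plenty of energy, so that the transition state should come early, with both new contacts still long.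

So much for reasoning from the drawing. You now turn to the optimised saddle point, and geometry comes before energy. How close has C9 come to C8? The calculation finds a C9-C8 distance of 2.31 Å at the transition state. On this contact, the forecast of 2.20 Å for C9-C8 is 0.11 Å shorter than the calculated value and counts as a hit. And the other end of the dipole? There the optimised structure has a C7-C4 distance of 2.53 Å. The forecast of 2.60 Å for C7-C4 is 0.07 Å longer than the calculated value and counts as a hit. For scale, the finished ring shows a C9-C8 distance of 1.51 Å at the product end of the path and a C7-C4 distance of 1.56 Å.

How far have the bonds come, counted in bond order? One convention is needed here: charges are IAO charges and bond orders are Wiberg bond orders in the IAO basis, at B3LYP-D3(BJ)/def2-SVP. With that settled, C9-C8 has made 30% of its change in bond order at the transition state, and C7-C4 has made 25% of its change in bond order. The double bond of partner B still keeps a C8-C4 bond order of 1.59. Does charge move between the partners? In the calculation, partner A has given up 0.10 e of charge at the transition state. As to the place of the saddle point on the path, the blind forecast that the transition state would be early holds: this is an early transition state.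

That leaves the energies, and they need their convention too: energies are given in electronic energy at ωB97X-D/def2-TZVP//B3LYP-D3(BJ)/def2-SVP in the gas phase, unless something else is named, and a barrier is counted from the complex of the two partners. The ring closure comes with a -64.7 kcal/mol reaction energy in electronic energy between the minima at the two ends of the path at ωB97X-D/def2-TZVP//B3LYP-D3(BJ)/def2-SVP in the gas phase. How high is the climb to the saddle point? The computed profile has an 18.7 kcal/mol barrier in electronic energy above the complex of the two partners at ωB97X-D/def2-TZVP//B3LYP-D3(BJ)/def2-SVP in the gas phase. Set against that number, the blind forecast of 12.0 kcal/mol for the barrier in electronic energy above the complex of the two partners at ωB97X-D/def2-TZVP//B3LYP-D3(BJ)/def2-SVP in the gas phase lies 6.7 kcal/mol under the calculated value.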